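Notes on the carbonyl and diene pair, starting from what sits on the reacting atoms. The diene `[CH2:5]=[CH:7][CH:1]=[CH2:6]` is a bare chain of four carbons, C5, C7, C1, C6 in that order, with nothing on them but hydrogens. The partner `[O:3]=[CH:4]Cc1cc(F)cc(F)c1` is an aldehyde: C4 is double-bonded to O3 and holds one hydrogen. The third neighbour of C4 is a methylene carbon, and that methylene carries a benzene ring with two fluorines, both meta to the methylene. The benzene ring, its fluorines and the methylene stand outside the reacting atoms.

Drawn with labels, the endo reaction is `[CH2:5]=[CH:7][CH:1]=[CH2:6].Fc1cc(F)cc(C[CH:4]=[O:3])c1>>Fc1cc(F)cc(C[C@H:4]2[CH2:5][CH:7]=[CH:1][CH2:6][O:3]2)c1`.

Two bonds form: C5-C4 and C6-O3. C4-O3 drops to a single bond. C5-C7 and C1-C6 each drop to a single bond as well, and C7-C1 rises to a double bond. Neighbour count: C4 starts with three neighbours and ends with four, the new one being C5. O3 starts with one neighbour and ends with two, C4 and C6. Going round the product gives O3, C4, C5, C7, C1, C6, then back to O3, so the new ring has six atoms, one of them oxygen, with its one double bond between C7 and C1. C4 is the one stereocentre of the product, and the methylene with its benzene ring hangs from it.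

Where is the fork? Both paths start from these two molecules and make the same two bonds, and they go by name. The endo path leads to `Fc1cc(F)cc(C[C@H:4]2[CH2:5][CH:7]=[CH:1][CH2:6][O:3]2)c1` and the exo path to `Fc1cc(F)cc(C[C@@H:4]2[CH2:5][CH:7]=[CH:1][CH2:6][O:3]2)c1`. The two drawings are mirror images, but the configuration drawn at C4 is arbitrary: each path gives both enantiomers. At each transition state the reacting atoms form a ring of six atoms.

What should one expect from the structures alone? The forecaster reasoned that the position of the substituent on C4 would be the only difference between the paths. The forecaster expected two small effects on that group to pull against each other. It thought that the flexible methylene would let the benzene ring reach a good contact on one path and avoid trouble on the other. In the forecaster's view neither effect would dominate. The forecaster expected that the two barriers would be about the same.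

The setting, unless another is named: electronic energy, ωB97M-V/def2-TZVP//B3LYP-D3(BJ)/def2-SVP, the gas phase, with a barrier measured from the separated molecules. On the two barriers: the blind forecast that the two barriers would come out about the same holds: the barrier in electronic energy above the separated molecules at ωB97M-V/def2-TZVP//B3LYP-D3(BJ)/def2-SVP in the gas phase on the exo path, 24.3 kcal/mol, and that on the endo path, 23.6 kcal/mol, are about the same. Set side by side, the barrier in electronic energy above the separated molecules at ωB97M-V/def2-TZVP//B3LYP-D3(BJ)/def2-SVP in the gas phase of the endo path and that of the exo path lie 0.7 kcal/mol apart, which counts as about the same. The endo path and the exo path lie too close to name a winner.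

Next come the transition states themselves, with C5-C4 and C6-O3 in view. By bond order is meant the Wiberg bond order in the IAO basis, at B3LYP-D3(BJ)/def2-SVP. The transition state is central in both paths. The two paths are about the same in the C5-C4 distance, the C6-O3 distance, the mean share of their change in bond order that the two forming bonds have made and the synchronicity, all at the transition state.

Now the far end of each path, the six-membered ring with its substituent on C4. For the two products, the reaction energy in electronic energy between the separate, relaxed molecules of the two sides at ωB97M-V/def2-TZVP//B3LYP-D3(BJ)/def2-SVP in the gas phase on the exo path, -29.2 kcal/mol, and that on the endo path, -29.3 kcal/mol, are about the same. The small gap between these enantiomers can only come from the conformers computed. On the geometry side, the barrier in electronic energy above the separated molecules at B3LYP-D3(BJ)/def2-SVP in the gas phase on the exo path, 18.4 kcal/mol, is higher than that on the endo path, 17.2 kcal/mol.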